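Which bonds change when this small ring comes apart, and how far is its barrier corrected?

Let us take it from the drawing. The bonds change in a ring of four reacting atoms at the saddle point, and the reaction as drawn carries their labels: `N[CH:5]1[C:1](=O)[O:3][C:2]1=O>>N[CH:5]=[C:1]=O.O=[C:2]=[O:3]`. In this step a carbon-carbon bond breaks, a carbon-oxygen bond breaks, a carbon-carbon single bond becomes a double bond and a carbon-oxygen single bond becomes a double bond; the steps of its class, steps that start from one molecule, taken from two public data sets and computed anew, all share this pattern of bonds between the same elements. Membership goes by the changing bonds and by which of them share an atom, not by what else the molecule bears; the largest member has 9 non-hydrogen atoms.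

The reactant is a cyclic anhydride, and its drawn ring runs through C5, C1, O3 and C2. C1 and C2 are carbonyl carbons, each bearing a doubly bonded oxygen outside the ring, and O3 is the ring oxygen that bridges them. C5 joins the two carbonyl carbons on the other side of the ring, and it bears an amino group and one hydrogen. Now read the change across the arrow. Two opposite ring bonds break, C5-C2 and C1-O3. The other two ring bonds, C5-C1 and C2-O3, each rise to a double bond. One molecule becomes two: an aminoketene, in which C1 bears double bonds to C5 and to its oxygen, and carbon dioxide, in which C2 bears double bonds to O3 and to its own oxygen.

B3LYP-D3(BJ)/def2-SVP, gas phase, for energies, geometries and harmonic frequencies alike; in this class one molecule passes through the saddle point, and both barriers count from the minimum at the reactant end of the path. To the electronic barrier is added the change in zero-point energy, the energy that a molecule's vibrations keep even at absolute zero. In electronic energy the barrier is 28.5 kcal/mol, with zero-point energy 25.9 kcal/mol: this step's correction comes to -2.6 kcal/mol. 90 steps of the class are counted: their median correction is -3.1 kcal/mol, and four of five run from -4.0 kcal/mol to -2.4 kcal/mol; this step's correction lies inside that range. With only the electronic barrier of a further step in hand: take off 3.1 kcal/mol, keep 0.9 kcal/mol as margin; at least four of five counted steps lay inside. 28.5 kcal/mol less 3.1 kcal/mol leaves 25.4 kcal/mol; computed: 25.9 kcal/mol; the gap, 0.5 kcal/mol, lies inside the margin.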